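The drawing, `CN1N[C:2](=O)[O:4][CH:7]=[CH:5]1>>CN1N[C:2](=O)[CH:5]1[CH:7]=[O:4]`, has a carbonyl group at C2 and a methyl-bearing nitrogen on C5, both in one six-membered ring. What changes in this step is this: a carbon-carbon bond forms, a carbon-oxygen bond breaks, a carbon-oxygen single bond becomes a double bond and a carbon-carbon double bond becomes a single bond; the class of this step holds steps that start from one molecule, taken from a public data set and computed anew, that share one pattern of such changes with it. The class takes in which changing bonds share an atom and leaves out all else in a structure; in size the members go up to 10 non-hydrogen atoms.

As a synthetic chemist I read the starting molecule as a cyclic carbamate with an alkene in its ring. C2 is bonded to the ring oxygen O4 and to a nitrogen that carries a hydrogen, and that nitrogen is joined to the methyl-bearing one. O4 links C2 to C7, and C7 and C5 are the two alkene carbons, each with one hydrogen.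

In the step, C2-C5 forms and C2-O4 breaks. C7-O4 rises to a double bond, and C7-C5 drops to a single bond. At the saddle point, C2, O4, C7 and C5 make up a ring of four atoms.

The product is an aldehyde built on a new four-membered ring, which holds the two nitrogens, C2 and C5. C2 now bears C5 in place of O4, and C5 bears a formyl group, made up of C7 and O4, beside its hydrogen.

Measured from the minimum at the reactant end of the path, the two barriers share one level, B3LYP-D3(BJ)/def2-SVP, which also gave geometries and harmonic frequencies; the gas counts as ideal, 1 atm, 298.15 K; in this class one molecule passes through the saddle point. Zero-point energy, thermal enthalpy and entropy all change on the way up; the first two changes, and minus the temperature times the third, make the electronic barrier a free energy of activation. In electronic energy the barrier is 63.8 kcal/mol, in free energy 61.1 kcal/mol: this step's correction comes to -2.7 kcal/mol. A lone molecule gives up neither its translation nor much of its rotation on the way up, so the entropy term stays small: -0.3 kcal/mol. 79 steps counted for the class: a median correction of -1.8 kcal/mol, four in five between -3.5 kcal/mol and -0.3 kcal/mol; this step's correction lies inside that range. With 1.8 kcal/mol taken off, the electronic barrier met the barrier in free energy within 1.7 kcal/mol in at least four of five counted steps; the same serves for a further step of the class. The rule's answer for this step is 62.0 kcal/mol, the calculated barrier 61.1 kcal/mol; they part by 0.9 kcal/mol: inside the margin.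

How often such an estimate holds was counted on some computed cases of the class; for further cases it may hold less often.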